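I start from the structures as drawn. The methyl member is `C[C:5](=[O:2])/[C:6](N)=[C:9](\C)O` and the amino member is `C/[C:9](O)=[C:6](/N)[C:5](N)=[O:2]`. In each I see a carbonyl group, C5 with O2, joined through C6 to the enol carbon C9. C6 bears an amino group. C9 bears a methyl group and a hydroxyl group. The one thing that varies is the group on C5. C5 is itself a reacting atom, directly bonded to O2.

What must happen? I write the methyl case out: `C[C:5](=[O:2])/[C:6](N)=[C:9](\C)O>>C[C:5]1=[C:6](N)[C:9](C)(O)[O:2]1`. C9-O2 forms. C6-C9 drops to a single bond. C5-O2 drops to a single bond. The bond from C5 to C6 rises to a double bond. The ring as drawn in the product has four atoms. The amino case gives `CC1(O)OC(N)=C1N` by the same list of changes.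

Now I weigh a forecast made from the structures alone. The forecaster reasoned that an amino group on C5 would turn the carbonyl into one of amide type. It reasoned that the lone pair on that nitrogen would spread into the carbonyl pi bond, and that this would put the reactant down in energy and stiffen C5-O2, though it was mistaken about the stiffening, since such donation weakens that bond. The forecaster argued that closing the ring should give up this delocalisation, since O2 would end as a plain ring ether. It thought the donation would be partly gone at the transition state, while C9-O2 would still be incomplete. The forecaster judged that a richer O2 might help the attack, but it thought this would matter less than the effect on the reactant. The methyl group was expected to leave an ordinary ketone carbonyl. The forecaster expected the methyl member to have the lower barrier, by a clear margin.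

I need an energy convention before going on: barriers are counted from the minimum at the reactant end of the path; unless something else is named they are given in electronic energy, in the gas phase, at ωB97M-V/def2-TZVP//B3LYP-D3(BJ)/def2-SVP. On the direction, the blind forecast that the methyl member would have the lower barrier holds: the barrier in electronic energy above the minimum at the reactant end of the path at ωB97M-V/def2-TZVP//B3LYP-D3(BJ)/def2-SVP in the gas phase for the amino member, 46.3 kcal/mol, is higher than that for the methyl member, 41.8 kcal/mol. Stated as a difference, the barrier in electronic energy above the minimum at the reactant end of the path at ωB97M-V/def2-TZVP//B3LYP-D3(BJ)/def2-SVP in the gas phase of the amino member lies 4.5 kcal/mol above that of the methyl member. The blind forecast of 3.0 kcal/mol for the gap by which the methyl member would lie below the other, both barriers taken in electronic energy above the minimum at the reactant end of the path at ωB97M-V/def2-TZVP//B3LYP-D3(BJ)/def2-SVP in the gas phase, came out 1.5 kcal/mol too small, which counts as a hit.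

Next I turn to the two transition states. For charges I note that the bond orders are of Wiberg's kind, in the IAO basis and the charges are IAO charges, at B3LYP-D3(BJ)/def2-SVP. On the new bond and its two ends, the calculation finds that the two members are about the same in the C9-O2 distance, the charge on C9 and the charge on O2, all at the transition state. As for the place on the path, the transition state is central in both members.

Where does each step end? Between the two end points, the reaction energy in electronic energy between the minima at the two ends of the path at ωB97M-V/def2-TZVP//B3LYP-D3(BJ)/def2-SVP in the gas phase for the methyl member, 27.1 kcal/mol, is lower than that for the amino member, 34.3 kcal/mol.

I finish with the geometry's own level. There the methyl case has a barrier for the methyl member of 45.3 kcal/mol in electronic energy above the minimum at the reactant end of the path at B3LYP-D3(BJ)/def2-SVP in the gas phase. The amino case shows a barrier for the amino member of 48.4 kcal/mol in electronic energy above the minimum at the reactant end of the path at B3LYP-D3(BJ)/def2-SVP in the gas phase.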